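`C/[C:5]([CH3:1])=[CH:9]/[N-:3][N+:8]#[C:6]c1ccccc1F`

Bonds to sort out: H1-C6 forms and H1-C1 breaks, in `C/[C:5]([CH3:1])=[CH:9]/[N-:3][N+:8]#[C:6]c1ccccc1F>>C[C:5](=[CH2:1])/[CH:9]=[N:3]\[N:8]=[CH:6]\c1ccccc1F`. As drawn, from left to right, this step is a [1,6] shift of hydrogen from a methyl group, cis to the dipole on the far carbon of the vinyl group, to the nitrile carbon of an N-vinyl nitrile imine, giving an azine. This shift is one of two rival steps of this nitrile imine, and this record does not show it to beat the other, ring closure to a 4H-pyrazole.

Reading the drawing along the chain: C1 is a methyl carbon on C5, and C5 also carries the second methyl group. C5 is double-bonded to C9, C9 is joined to N3, N3 to N8, and N8 is triple-bonded to C6, which carries the fluorophenyl ring. The formal charges are drawn as minus on N3 and plus on N8. So H1 leaves one end of a six-atom chain for the other end. The rest of the chain gets redrawn too: C1-C5 rises to a double bond, C5-C9 drops to a single bond, C9-N3 rises to a double bond, and N8-C6 goes from drawn triple to drawn double. Open questions for me: where does H1 stand at the saddle point, what charge does it carry, what does the chain look like there, and how high is the climb?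

Position of H1 comes next. For scale, the path has an H1-C1 distance of 1.10 Å at the reactant end of the path and an H1-C6 distance of 1.10 Å at the product end of the path. The optimised saddle structure has 1.38 Å for H1-C6 and 1.33 Å for H1-C1 at the transition state.

Now for the electronic picture. The charges are IAO charges and the bond orders are of Wiberg's kind, in the IAO basis, at B3LYP-D3(BJ)/def2-SVP. What charge does H1 carry across? The calculation has 0.14 e on H1 at the reactant end of the path and 0.14 e on H1 at the transition state.

How far has each bond to H1 come? The two show H1-C6 with a bond order of 0.42 and H1-C1 with a bond order of 0.50. H1-C6 has covered 46% of the way to its product bond order, and H1-C1 has covered 47% of the way to its product bond order. At the transition state, H1-C1 and H1-C6 are about equally far along.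

And the chain? Its bonds include C1-C5 with a bond order of 1.26 at the transition state and C9-N3 with a bond order of 1.31. They also include C5-C9 with a bond order of 1.50 and N8-C6 with a bond order of 1.87.

Where does this structure lie between the two ends? The saddle point is central, and the path runs in one stage.

Now the climb. Here the level is ωB97X-D/def2-TZVP//B3LYP-D3(BJ)/def2-SVP in the gas phase, energies are told in electronic energy and a barrier is measured from the reactant at its lowest located minimum, save where something else is named. The calculation puts the step at a 25.9 kcal/mol barrier above the reactant at its lowest located minimum, in electronic energy at ωB97X-D/def2-TZVP//B3LYP-D3(BJ)/def2-SVP in the gas phase.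

Where does the step end? Its end point comes with a -24.2 kcal/mol reaction energy between the reactant and the product, each at its lowest located minimum, in electronic energy at ωB97X-D/def2-TZVP//B3LYP-D3(BJ)/def2-SVP in the gas phase.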